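What stands on the drawing, before any energy? In `CC[C:4](=[O:2])/[C:5](Cl)=[C:1](/C)[O:8][Si:9](C)(C)C` a trimethylsilyl group sits on O8, and O8 sits on C1, which also bears a methyl group. C1 is double-bonded to C5, C5 bears the chlorine atom, and C5 is joined to C4, the carbonyl carbon, which bears O2 and an ethyl group. The silicon atom Si9 has to pass from O8 to O2, and that gives `CC/[C:4]([O:2][Si:9](C)(C)C)=[C:5](\Cl)[C:1](C)=[O:8]`. O2-Si9 forms and O8-Si9 breaks. Along the chain, C4-C5 rises to a double bond and C1-O8 rises to a double bond. O2-C4 drops to a single bond and C5-C1 drops to a single bond.

The saddle point of this step and the minima on both sides were optimised at B3LYP-D3(BJ)/def2-SVP in the gas phase. Every other level here is a single point on those geometries. What has to be known, then? How high is the barrier at each level, how far does each number differ from that of the geometry's own level, and what reaction energy does each level give?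

One convention comes ahead of the numbers: unless something else is named, an energy here is an electronic energy at B3LYP-D3(BJ)/def2-SVP in the gas phase, and a barrier is counted from the reactant at its lowest located minimum.

Take the differences ahead of the barriers, starting with B3LYP/def2-SVP: set against B3LYP-D3(BJ)/def2-SVP, B3LYP/def2-SVP//B3LYP-D3(BJ)/def2-SVP moves the barrier, counted from the reactant at its lowest located minimum, by 0.3 kcal/mol, which counts as about the same, both in electronic energy in the gas phase. Next comes another basis set, in B3LYP-D3(BJ)/6-31G(d): set against B3LYP-D3(BJ)/def2-SVP, B3LYP-D3(BJ)/6-31G(d)//B3LYP-D3(BJ)/def2-SVP moves the barrier, counted from the reactant at its lowest located minimum, by 0.5 kcal/mol, which counts as about the same, both in electronic energy in the gas phase. A further basis set stands in B3LYP-D3(BJ)/def2-TZVP: set against B3LYP-D3(BJ)/def2-SVP, B3LYP-D3(BJ)/def2-TZVP//B3LYP-D3(BJ)/def2-SVP raises the barrier, counted from the reactant at its lowest located minimum, by 1.1 kcal/mol, both in electronic energy in the gas phase. What of M06-2X/def2-TZVP? Set against B3LYP-D3(BJ)/def2-SVP, M06-2X/def2-TZVP//B3LYP-D3(BJ)/def2-SVP raises the barrier, counted from the reactant at its lowest located minimum, by 1.7 kcal/mol, both in electronic energy in the gas phase. That leaves PBE0-D3(BJ)/def2-SVP: set against B3LYP-D3(BJ)/def2-SVP, PBE0-D3(BJ)/def2-SVP//B3LYP-D3(BJ)/def2-SVP lowers the barrier, counted from the reactant at its lowest located minimum, by 1.4 kcal/mol, both in electronic energy in the gas phase.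

And the barriers themselves, level by level? With the saddle point and the minima on both sides kept as optimised at B3LYP-D3(BJ)/def2-SVP, the barrier in electronic energy above the reactant at its lowest located minimum in the gas phase comes to 9.8 kcal/mol at B3LYP-D3(BJ)/def2-SVP, 10.1 kcal/mol at B3LYP/def2-SVP, 9.3 kcal/mol at B3LYP-D3(BJ)/6-31G(d), 10.9 kcal/mol at B3LYP-D3(BJ)/def2-TZVP, 11.5 kcal/mol at M06-2X/def2-TZVP and 8.4 kcal/mol at PBE0-D3(BJ)/def2-SVP.

Now the two sides of the step, each taken as a separate molecule. The calculation starts from a reaction energy in electronic energy between the separate, relaxed molecules of the two sides at B3LYP-D3(BJ)/def2-SVP in the gas phase that comes to -0.2 kcal/mol. Next stands a reaction energy in electronic energy between the separate, relaxed molecules of the two sides at B3LYP/def2-SVP//B3LYP-D3(BJ)/def2-SVP in the gas phase that comes to 0.9 kcal/mol. The two other basis sets bring a reaction energy in electronic energy between the separate, relaxed molecules of the two sides at B3LYP-D3(BJ)/6-31G(d)//B3LYP-D3(BJ)/def2-SVP in the gas phase that comes to -0.4 kcal/mol, and then a reaction energy in electronic energy between the separate, relaxed molecules of the two sides at B3LYP-D3(BJ)/def2-TZVP//B3LYP-D3(BJ)/def2-SVP in the gas phase that comes to -0.6 kcal/mol. The last two levels remain to be asked. One brings a reaction energy in electronic energy between the separate, relaxed molecules of the two sides at M06-2X/def2-TZVP//B3LYP-D3(BJ)/def2-SVP in the gas phase that comes to -0.3 kcal/mol. The other brings a reaction energy in electronic energy between the separate, relaxed molecules of the two sides at PBE0-D3(BJ)/def2-SVP//B3LYP-D3(BJ)/def2-SVP in the gas phase that comes to 0.2 kcal/mol.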